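Bonds to make and break, reading off `c1cc[c:9]([O:6]/[CH:8]=[N:5]/c2ccco2)cc1>>c1cc[c:9]([N:5](c2ccco2)[CH:8]=[O:6])cc1`: C9-N5 forms and C9-O6 breaks. As drawn, from left to right, this step is a Chapman rearrangement.

Two further bonds change in the chain between those atoms. O6-C8 rises to a double bond and C8-N5 drops to a single bond. So there are four labelled atoms to track, C9, O6, C8 and N5, and four bonds to keep in the account: one new, one lost, two that change order.

Start with the reactant, `[CH:8](=[N:5]\c1ccco1)/[O:6][c:9]1ccccc1`, and read along the chain. C9 is a carbon of a phenyl ring and is joined to O6. O6 is joined to C8. C8 is double-bonded to N5, and N5 carries a furan ring. C8 bears one hydrogen, so the middle carbon of the chain has no carbon substituent at all. The phenyl ring is a plain six-membered ring of carbons, with the oxygen as its one substituent. The furan is a five-membered ring with one ring oxygen, attached through the carbon next to that ring oxygen, and its other three carbons each carry a hydrogen. The furan oxygen is a different atom from O6 and stays out of the change.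

Now the product, `[O:6]=[CH:8][N:5]([c:9]1ccccc1)c1ccco1`. N5 has three neighbours here: C8, C9 and the furan carbon. That puts both rings on N5, each through a ring carbon. O6 has one neighbour left, C8, and C8 still holds its hydrogen. The product is a formamide with a phenyl ring and a furan ring on its nitrogen. Every atom of the reactant reappears in the product: the two are isomers, and both are neutral as drawn, with no formal charge anywhere.

Atom by atom, then. C9 exchanges an oxygen neighbour for a nitrogen neighbour. O6 goes from two neighbours to one. N5 goes from two neighbours to three. C8 keeps the same three neighbours, O6, N5 and its hydrogen, and what changes there is which of its bonds is double. The phenyl ring is the group that moves, from O6 to N5, attached through C9 on both sides. The furan ring stays on N5 on both sides.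

How far a bond has come means the share that it has made of its change in Wiberg bond order between the path's two ends; energies are electronic, at B3LYP-D3(BJ)/def2-SVP, in the gas phase, counted from the minimum at the reactant end of the path. The step has a barrier of 47.7 kcal/mol and a reaction energy of -14.2 kcal/mol. The saddle point has C9-N5 at 1.92 Å (bond order 0.45) and C9-O6 at 1.84 Å (bond order 0.47). The 132 steps of its class, computed alike, have a median of 46% for how far the two forming and breaking bonds have come at the saddle point, and eight of ten lie between 45% and 47%; here it is 48% on the mean: this step lies at the upper edge of that span, within a point of its end. Up to a reaction energy of -18.7 kcal/mol, their median, these steps make up the more downhill half, with saddle points at a median of 46%; the other half at 46%: within a point of each other: in this class the two halves do not part; this step is of the less downhill half. Beside two other classes computed alike, from the most downhill on, each with its median reaction energy and the median of how far the bonds have come at its saddle points: a gas-phase insertion of a singlet carbene into the O-H bond of a single alcohol molecule, 81 steps: -64.2 kcal/mol, 48%; this step's class, 132 steps: -18.7 kcal/mol, 46%; a sulfoxide syn elimination, 67 steps: +1.4 kcal/mol, 50%. Eight of ten or more of the steps of this step's class keep within one point of its median; allow for as much on a next step of the class. At the more reliable ωB97M-V/def2-TZVP the median reaction energy for the sulfoxide syn elimination would be about +10 kcal/mol in place of +1.4 kcal/mol.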